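Let us look at what sits on the reacting atoms in `C/[N+:2]([CH2-:1])=[CH:9]/[C:7](C)=O.CC[C:4]#[CH:8]>>CC[C:4]1=[CH:8][C@@H:9]([C:7](C)=O)[N:2](C)[CH2:1]1`. On the left, C1 is a bare methylene end with the formal negative charge, bonded to N2. N2 bears the formal positive charge and a methyl group, and it is double-bonded to C9. C9 bears one hydrogen and the acetyl group, attached through C7. In the alkyne, C4 bears the ethyl group and C8 bears a hydrogen. Two bonds form, C1-C4 and C9-C8, while C8-C4 drops to a double bond and N2-C9 drops to a single bond. The product is a five-membered ring.

As drawn, from left to right, this step is a 1,3-dipolar cycloaddition of an azomethine ylide to an alkyne.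

What should we make of the climb from the structures alone? One would expect the acetyl group to lower the energy of the ylide and to make its conjugation costly to disturb. The forecaster reasoned that an alkyne with an alkyl group would offer no strong electronic match to pull the barrier down. It judged that the reactivity of the dipole and the small and accessible alkyne would offset this. And the energy of the whole step? The forecaster argued that two new carbon-carbon sigma bonds would be bought with one alkyne pi bond and the delocalized ylide. It expected the step to run steeply downhill.

Now we need a convention. Unless something else is named, barriers are counted from the separated molecules and given in electronic energy, in the gas phase, at ωB97M-V/def2-TZVP//B3LYP-D3(BJ)/def2-SVP. The calculation arrives at a barrier of 7.5 kcal/mol in electronic energy above the separated molecules at ωB97M-V/def2-TZVP//B3LYP-D3(BJ)/def2-SVP in the gas phase. The blind forecast of 15.0 kcal/mol for the barrier in electronic energy above the separated molecules at ωB97M-V/def2-TZVP//B3LYP-D3(BJ)/def2-SVP in the gas phase came out 7.5 kcal/mol too high.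

Where does the count begin? We can also start from the complex that the partners form, and that zero gives a barrier of 14.3 kcal/mol in electronic energy above the complex of the two partners at ωB97M-V/def2-TZVP//B3LYP-D3(BJ)/def2-SVP in the gas phase.

Let us stay with those two zeros and move to the level of the geometry. Counted from the complex of the two partners the barrier in electronic energy at B3LYP-D3(BJ)/def2-SVP in the gas phase is 8.5 kcal/mol higher than counted from the separated molecules. One caution: in a basis of this size each partner borrows the other's basis functions once the two are close, which lowers the complex and the transition state by a few kcal/mol against the separated molecules (basis-set superposition).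

Next we keep the geometries and change the method. With the saddle point and the minima on both sides kept as optimised at B3LYP-D3(BJ)/def2-SVP, the barrier in electronic energy above the separated molecules in the gas phase comes to 4.4 kcal/mol at B3LYP-D3(BJ)/def2-SVP, 6.6 kcal/mol at M06-2X/6-311+G(d,p), 6.6 kcal/mol at ωB97X-D/def2-SVP and 7.5 kcal/mol at ωB97M-V/def2-TZVP. Taking the first of the two shifts, set against B3LYP-D3(BJ)/def2-SVP, M06-2X/6-311+G(d,p)//B3LYP-D3(BJ)/def2-SVP raises the barrier, counted from the separated molecules, by 2.2 kcal/mol; both barriers are in electronic energy in the gas phase. Likewise, set against B3LYP-D3(BJ)/def2-SVP, ωB97X-D/def2-SVP//B3LYP-D3(BJ)/def2-SVP raises the barrier, counted from the separated molecules, by 2.2 kcal/mol; both barriers are in electronic energy in the gas phase.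

Last on this board comes the medium. Going from the gas phase to a conductor-like polarizable continuum model of toluene at B3LYP-D3(BJ)/def2-SVP, in electronic energy, raises the barrier, counted from the separated molecules, by 1.5 kcal/mol. Going from the gas phase to the SMD (solvation model based on density) continuum model of toluene at B3LYP-D3(BJ)/def2-SVP, in electronic energy, raises the barrier, counted from the separated molecules, by 1.5 kcal/mol. Going from the gas phase to a conductor-like polarizable continuum model of acetonitrile at B3LYP-D3(BJ)/def2-SVP, in electronic energy, raises the barrier, counted from the separated molecules, by 2.8 kcal/mol. Going from the gas phase to the SMD (solvation model based on density) continuum model of acetonitrile at B3LYP-D3(BJ)/def2-SVP, in electronic energy, raises the barrier, counted from the separated molecules, by 2.4 kcal/mol.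

Where does the step lead? The path ends with a reaction energy of -56.9 kcal/mol in electronic energy between the minima at the two ends of the path at B3LYP-D3(BJ)/def2-SVP in the gas phase. The better basis shows a reaction energy of -61.4 kcal/mol in electronic energy between the minima at the two ends of the path at ωB97M-V/def2-TZVP//B3LYP-D3(BJ)/def2-SVP in the gas phase. The separate molecules give a reaction energy of -71.0 kcal/mol in electronic energy between the separate, relaxed molecules of the two sides at ωB97M-V/def2-TZVP//B3LYP-D3(BJ)/def2-SVP in the gas phase. The blind forecast of -58.0 kcal/mol for the reaction energy in electronic energy between the separate, relaxed molecules of the two sides at ωB97M-V/def2-TZVP//B3LYP-D3(BJ)/def2-SVP in the gas phase came out 13.0 kcal/mol too high.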